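In `CC[C:8]1=[CH:9][C@@:4](C)([C:6](=O)OC)[CH:1]=[CH:3]1>>CC[C:8]1=[CH:3][C@H:1]([C:6](=O)OC)[C:4](C)=[CH:9]1`, the ring on the left is a five-membered carbon ring. C4 carries a methyl group and the ester group, whose carbonyl carbon is C6. On one side of C4 stands C1, which bears one hydrogen and is doubly bonded to C3. On the other side stands C9, doubly bonded to C8, and C8 carries the ethyl group. A single bond joins C3 and C8 and closes the ring.

On the right, the ester group stands on C1, which keeps its hydrogen, and C4 keeps the methyl group. So C6-C4 breaks and C6-C1 forms in the same step. C4-C9 and C3-C8 each rise to a double bond; C1-C3 and C8-C9 each drop to a single bond.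

As drawn, from left to right, this step is a [1,5]-sigmatropic shift of an acyl group around a cyclopentadiene ring.

The saddle point and the minima on both sides were optimised at B3LYP-D3(BJ)/def2-SVP in the gas phase, and every other level here is a single point on those geometries. Two questions stay open. What does each of the other levels do to the barrier of this step? And how high is that barrier at each level?

Read every energy as electronic energy at B3LYP-D3(BJ)/def2-SVP in the gas phase unless the sentence names something else, and every barrier as measured from the reactant at its lowest located minimum.

The first two levels to take up are B3LYP/6-31G(d) and B3LYP-D3(BJ)/6-31G(d), in that order. Set against B3LYP-D3(BJ)/def2-SVP, B3LYP/6-31G(d)//B3LYP-D3(BJ)/def2-SVP moves the barrier, counted from the reactant at its lowest located minimum, by 0.1 kcal/mol, which counts as about the same, both in electronic energy in the gas phase. Set against B3LYP-D3(BJ)/def2-SVP, B3LYP-D3(BJ)/6-31G(d)//B3LYP-D3(BJ)/def2-SVP moves the barrier, counted from the reactant at its lowest located minimum, by 0.3 kcal/mol, which counts as about the same, both in electronic energy in the gas phase.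

Two further shifts remain. Set against B3LYP-D3(BJ)/def2-SVP, ωB97X-D/6-311+G(d,p)//B3LYP-D3(BJ)/def2-SVP raises the barrier, counted from the reactant at its lowest located minimum, by 2.8 kcal/mol, both in electronic energy in the gas phase. Set against B3LYP-D3(BJ)/def2-SVP, ωB97X-D/def2-TZVP//B3LYP-D3(BJ)/def2-SVP raises the barrier, counted from the reactant at its lowest located minimum, by 2.5 kcal/mol, both in electronic energy in the gas phase.

That settles the first question and leaves the heights themselves, with the geometry's own level at the head of the same order. Keeping the structures of the saddle point and of the minima on both sides as B3LYP-D3(BJ)/def2-SVP gave them, the barrier in electronic energy above the reactant at its lowest located minimum in the gas phase is 27.9 kcal/mol at B3LYP-D3(BJ)/def2-SVP, 28.0 kcal/mol at B3LYP/6-31G(d), 28.2 kcal/mol at B3LYP-D3(BJ)/6-31G(d), 30.7 kcal/mol at ωB97X-D/6-311+G(d,p) and 30.4 kcal/mol at ωB97X-D/def2-TZVP.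

Now the reaction energies, which set the product with the ester group on C1 against the reactant with the ester group on C4. The step carries a reaction energy of -4.7 kcal/mol in electronic energy between the reactant and the product, each at its lowest located minimum at B3LYP-D3(BJ)/def2-SVP in the gas phase. Next comes a reaction energy of -5.2 kcal/mol in electronic energy between the reactant and the product, each at its lowest located minimum at B3LYP/6-31G(d)//B3LYP-D3(BJ)/def2-SVP in the gas phase. Then stands a reaction energy of -4.5 kcal/mol in electronic energy between the reactant and the product, each at its lowest located minimum at B3LYP-D3(BJ)/6-31G(d)//B3LYP-D3(BJ)/def2-SVP in the gas phase. The list goes on with a reaction energy of -4.1 kcal/mol in electronic energy between the reactant and the product, each at its lowest located minimum at ωB97X-D/6-311+G(d,p)//B3LYP-D3(BJ)/def2-SVP in the gas phase. It closes with a reaction energy of -4.6 kcal/mol in electronic energy between the reactant and the product, each at its lowest located minimum at ωB97X-D/def2-TZVP//B3LYP-D3(BJ)/def2-SVP in the gas phase.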